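Here is today's step on the board, so read it with me: `Clc1ccc[n:5]c1.CC(C)[C:6](=[O:9])[O:2][OH:7]>>Clc1ccc[n+:5]([O-:7])c1.CC(C)[C:6]([OH:9])=[O:2]`. The forecaster thought that the lone pair on N5 would attack O7 and stretch the peroxide bond. It reasoned that H7 would slide from O7 onto O9 as that bond gave way, and that the carboxylic acid would leave in neutral form.

The step drawn here, read from left to right, is an oxidation of a pyridine at nitrogen to its N-oxide by a peracid. Partner A is `Clc1ccc[n:5]c1`, which bears N5, and partner B is `CC(C)[C:6](=[O:9])[O:2][OH:7]`, which bears O2, C6, O7, H7 and O9. What do the drawn structures demand of you? Two bonds form, N5-O7 and H7-O9, and two break, O7-H7 and O7-O2. The chlorine sits on the ring of partner A, and the isopropyl group sits on C6 of partner B.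

How high should the climb be? The forecaster judged that the ring chlorine would pull electron density away and make N5 a weaker nucleophile. That should raise the barrier somewhat. The forecaster thought that the isopropyl group would release electrons and make partner B a somewhat poorer oxidant. Neither effect was thought to be large, and the forecaster concluded that the barrier would lie in the range typical of this kind of transfer.

What should the transition state look like? The forecaster reasoned that a weak oxygen-oxygen bond would be traded for a strong nitrogen-oxygen bond, and that a full carboxylic acid would be released. The step should therefore be strongly exothermic. The forecaster inferred that the transition state would be early and reached before much bond reorganisation. At that point N5-O7 should remain a long contact. H7 should sit essentially on O7, with H7-O9 also a long contact.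

Now put the pencil down and open the calculation. You need its terms before any energy: energies are given in electronic energy at PBE0-D3(BJ)/def2-TZVP//B3LYP-D3(BJ)/def2-SVP in the gas phase and a barrier is counted from the separated molecules, unless something else is named. How high is the pass? With the saddle point and the minima on both sides kept as optimised at B3LYP-D3(BJ)/def2-SVP, the barrier in electronic energy above the separated molecules in the gas phase comes to 14.1 kcal/mol at B3LYP-D3(BJ)/def2-SVP, 17.4 kcal/mol at B3LYP/6-31G(d), 26.5 kcal/mol at M06-2X/6-311+G(d,p), 24.7 kcal/mol at ωB97M-V/def2-TZVP and 19.6 kcal/mol at PBE0-D3(BJ)/def2-TZVP. The blind forecast of 19.0 kcal/mol for the barrier in electronic energy above the separated molecules at PBE0-D3(BJ)/def2-TZVP//B3LYP-D3(BJ)/def2-SVP in the gas phase proved 0.6 kcal/mol too low, which counts as a hit. And the whole step, end to end? The calculation sets a reaction energy of -24.6 kcal/mol between the separate, relaxed molecules of the two sides, in electronic energy at PBE0-D3(BJ)/def2-TZVP//B3LYP-D3(BJ)/def2-SVP in the gas phase on it.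

What sort of point sits at the top of that pass? It is a saddle point with a single imaginary frequency of 420i cm-1, and the path has a single stage. What moves in that mode? Of the stretching of the four forming and breaking bonds in the imaginary mode, N5-O7 makes up 45%. Turn to the peroxide bond: of the stretching of the four forming and breaking bonds in the imaginary mode, O7-O2 makes up 47%.

Now take the new contact at N5. For N5-O7 the calculation has an N5-O7 distance of 1.28 Å at the product end of the path and an N5-O7 distance of 1.79 Å at the transition state. The forecast of 2.00 Å for N5-O7 proved 0.21 Å too long. What about the new contact of the proton? The optimised structure has an H7-O9 distance of 1.01 Å at the product end of the path and an H7-O9 distance of 1.57 Å at the transition state. The forecast of 1.75 Å for H7-O9 proved 0.18 Å too long.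

And the bonds that break? Read each of them from the reactant side. The proton's old bond comes with an O7-H7 distance of 1.00 Å at the reactant end of the path and an O7-H7 distance of 1.02 Å at the transition state. The peroxide bond comes with an O7-O2 distance of 1.43 Å at the reactant end of the path and an O7-O2 distance of 1.91 Å at the transition state.

How far has each bond come? One convention comes in here: by bond order is meant the Wiberg bond order in the IAO basis, by charge the IAO charge, at B3LYP-D3(BJ)/def2-SVP. On the forming side you read an N5-O7 bond order of 0.51 at the transition state and an H7-O9 bond order of 0.18. On the breaking side you read an O7-H7 bond order of 0.68 and an O7-O2 bond order of 0.43. Now put those on a common scale. N5-O7 has covered 39% of the way to its product bond order, and H7-O9 has covered 26% of the way to its product bond order. O7-H7 has covered 5% of the way to its product bond order, while O7-O2 has covered 55% of the way to its product bond order. O7-O2 is further along than N5-O7 at the transition state. And over all four? The four forming and breaking bonds have made 31% of their change in bond order on average at the transition state, with a synchronicity of 0.67 at the transition state. The blind forecast that the transition state would be early holds: this is an early transition state.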